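How far along its path does the saddle point of this step lie, how does that go with the reaction energy, and does this step go with its class?

At the reactant end of the path, before any bond has started to change, two molecules stand as drawn: methanol, `[CH3:9][OH:6]`, and an aldehyde with a bromine atom on the carbon next to its carbonyl group, `C[C@H](Br)[CH:4]=[O:2]`. The whole step as drawn is `[CH3:9][OH:6].C[C@H](Br)[CH:4]=[O:2]>>[CH2:9]=[O:6].C[C@H](Br)[CH2:4][OH:2]`. As drawn, from left to right, this step is an uncatalysed transfer of two hydrogens from an alcohol to a carbonyl group.

In the alcohol, C9 carries three hydrogens, H9 among them, and a single bond to the hydroxyl oxygen O6, which holds H6. C9 bears no substituent other than its hydrogens and O6. In the aldehyde, C4 is joined to O2 by a double bond and holds one hydrogen of its own, and O2 carries no hydrogen. The third bond of C4 goes to a stereocentre, the carbon next to C4, which bears a bromine atom, a methyl group and a hydrogen. None of the bonds around that neighbouring carbon changes in this step.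

Two bonds to hydrogen form and two break. H9 passes between the two carbons: the H9-C9 bond breaks and H9-C4 forms as a new bond at the carbonyl carbon. H6 passes between the two oxygens: O6-H6 breaks and H6-O2 forms as a new bond at the carbonyl oxygen. Between the heavy atoms, C9-O6 rises to a double bond and C4-O2 drops to a single bond.

At the product end, C9 and O6 make up formaldehyde, `[CH2:9]=[O:6]`, with two hydrogens remaining on C9 and none on O6. C4 has become a methylene carbon that holds the former H9 beside its own hydrogen, and O2 has become a hydroxyl oxygen that holds the former H6, which gives an alcohol with a bromine atom on the carbon next to C4, `C[C@H](Br)[CH2:4][OH:2]`. The bromine atom and the methyl group stay on the carbon next to C4 from one end of the path to the other.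

What remains to be answered is how far these four forming and breaking bonds have come at the saddle point, and where this step stands among the steps of its class.

At B3LYP-D3(BJ)/def2-SVP in the gas phase: electronic energies, counted from the complex of the two partners; a bond's progress is the share made of its change in Wiberg bond order between the path's two ends. 31.8 kcal/mol up to the saddle point, +4.8 kcal/mol from end to end of the path. The saddle point has H9-C4 at 1.33 Å (bond order 0.47), H6-O2 at 1.20 Å (bond order 0.43), H9-C9 at 1.34 Å (bond order 0.46) and O6-H6 at 1.18 Å (bond order 0.45). The 125 steps of its class, computed alike, have a median of 51% for how far the four forming and breaking bonds have come at the saddle point, and eight of ten lie between 48% and 53%; here it is 49% on the mean: this step lies at the lower edge of that span, within a point of its end. Of these steps the half with a reaction energy of +6.0 kcal/mol or under has its saddle points at a median of 50%, the other half at 52%: in this class the bonds have come less far at the saddle points of the less uphill steps; this step is of the less uphill half. The 159 classes computed alike, cut in three by their median reaction energies: in the most downhill third (-108.0 kcal/mol to -34.6 kcal/mol) the classes' saddle points lie at a median of 26%, in the middle third at 39%, in the third at the uphill end (-9.5 kcal/mol to +38.3 kcal/mol) at 51%; this step's class, at +6.0 kcal/mol, is of the last third; for related steps textbooks know this direction, the more downhill the earlier the saddle point, as the Hammond postulate. Within 3 points of the median of this step's class: there lie eight of ten or more of its steps, and so much a next step of the class has to allow for; less far the less uphill that next step is.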